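`O[C@H]1C[C@H]([CH2:8][N:4]2[CH2:2][CH2:1][CH:7]([c:3]3c(Cl)cccc3Cl)[CH2:5][CH2:6]2)CCc2cccnc21`

On C7 hangs a benzene ring, joined through C3, with a chlorine on each carbon flanking C3. On N4 hangs C8, a methylene group whose far end enters a carbon ring fused to a pyridine ring, and that carbon ring also carries a hydroxyl group on the carbon bonded to the pyridine. We put the whole molecule on the board: `O[C@H]1C[C@H]([CH2:8][N:4]2[CH2:2][CH2:1][CH:7]([c:3]3c(Cl)cccc3Cl)[CH2:5][CH2:6]2)CCc2cccnc21`

What happens here is a piperidine ring passing out of its chair. We walk round it with a finger: N4-C2, C2-C1, C1-C7, C7-C5, C5-C6, and C6 back to N4. C7 and N4 face each other across the ring, each holding its large group, while C1, C2, C5 and C6 carry hydrogens alone. The neural network potential OrbMol v2 produced both energies and geometries.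

Now we write our questions beside the drawing. How do C3 and C8 stand at the start, and is this starting chair the better of the two chairs? Where does the ring go when it moves? Does the depth of the pucker change along the path, and at which point? Does N4, with its three carbon neighbours, keep its shape? What does the step cost, and where does it finish relative to its start?

We take the shape first. In the chair, C3 on C7 is equatorial and C8 on N4 is axial. The path starts from this chair, which need not be the lower one. From the chair the ring moves to a twist-boat. In the chair the ring's puckering amplitude is 0.55 Å, at the saddle point 0.55 Å, in the twist-boat 0.79 Å. The total of the bond angles around N4 is about 340° in the chair, 342° in the transition structure and about 335° in the twist-boat.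

Then we turn to the energy column on the board. The measure is gas-phase electronic energy, from the first minimum. The path climbs over a barrier of 10.4 kcal/mol. A single initial conformer lies behind the barrier. From the final form we write down a return barrier of 6.5 kcal/mol. The potential imitates ωB97M-V/def2-TZVPD. Counted from the start, the final form is 3.9 kcal/mol higher. The other chair lies beyond this step and was left out.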